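`N[C:7](C/[CH:3]=[CH:5]\N)=[CH2:2]`

The ring of four reacting atoms at the saddle point, C7, C3, C5 and C2, belongs to this step: `N[C:7](C/[CH:3]=[CH:5]\N)=[CH2:2]>>N[C:7]12C[CH:3]1[CH:5](N)[CH2:2]2`. Two carbon-carbon bonds form and two carbon-carbon double bonds become single bonds: this pattern the step shares with the other members of its class, steps that start from one molecule, all from a public data set, all recomputed at one level. The class takes in which changing bonds share an atom and leaves out all else in a structure; in size the members go up to 9 non-hydrogen atoms. The reactant is an open chain of five carbon atoms that carries two amino groups. Its double bonds, C7-C2 and C3-C5, are held apart by one methylene group, which links C7 to C3. C7 bears an amino group and no hydrogen. C2 is a terminal methylene carbon with two hydrogens. C3 bears one hydrogen beside the link. C5 bears the second amino group and one hydrogen. The new bond C7-C3 joins the two carbons that flank the link, and the new bond C5-C2 joins the outer ends of the two double bonds. C7-C2 drops to a single bond, and C3-C5 drops to a single bond. In the product a three-membered ring of C7, C3 and the methylene link shares the C7-C3 bond with a four-membered ring of C7, C3, C5 and C2. C7 now bears three carbon neighbours and its amino group, C3 three carbon neighbours and a hydrogen, C5 two carbon neighbours, its amino group and a hydrogen, and C2 two carbon neighbours and two hydrogens. The two barriers are taken from the minimum at the reactant end of the path; one level serves throughout, B3LYP-D3(BJ)/def2-SVP in the gas phase, for geometries and harmonic frequencies too; in this class one molecule passes through the saddle point. To the electronic barrier is added the change in zero-point energy, the energy that a molecule's vibrations keep even at absolute zero. With zero-point energy the barrier of this step reads 61.9 kcal/mol, in electronic energy 63.3 kcal/mol: they differ by the correction, -1.4 kcal/mol. 45 steps counted for the class: a median correction of -1.7 kcal/mol, four in five between -2.5 kcal/mol and -0.2 kcal/mol; this step's correction lies inside that range. To estimate a further step of this class, take 1.7 kcal/mol off its electronic barrier and expect to be within 1.5 kcal/mol, as for at least four in five counted steps. 63.3 kcal/mol less 1.7 kcal/mol leaves 61.6 kcal/mol; computed: 61.9 kcal/mol; the gap, 0.3 kcal/mol, lies inside the margin.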